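The forecaster had the drawing to work from: `C[Si:8](C)(C)[CH2:1][C:3](C=O)=[O:2]>>C[Si:8](C)(C)[O:2][C:3](C=O)=[CH2:1]`. It could also see which bonds change, the level, the medium and what was asked, and it could see no number of the calculation.

Read as a chemist reads it, the left side has a trimethylsilyl group on the methylene carbon C1. C1 is bonded to the ketone carbon C3, which carries the ketone oxygen O2 and an aldehyde group. On the right side Si8 is bonded to O2, C1-C3 is drawn as a double bond and C3-O2 as a single bond, and the aldehyde group stays where it was. So Si8-O2 forms and Si8-C1 breaks. The step drawn here, read from left to right, is a 1,3-shift of a silyl group from carbon to oxygen.

The forecaster pictured silicon bound to both C1 and O2 in a cyclic arrangement at the transition state. It reasoned that silicon would be five-coordinate there. The forecaster reasoned that the cyclic arrangement and the partial breaking of a strong bond would both cost energy. It thought the neighbouring aldehyde group would help the transition state. It expected that help to make C1 easier to release from silicon and, mistakenly, O2 more nucleophilic, when in fact the electron-withdrawing aldehyde group makes O2 less nucleophilic. The forecaster expected both silicon bonds to be partial at the transition state. Si8-C1 should be stretched well beyond its normal length. Si8-O2 should still be long. The forecaster judged that breaking and forming would be comparably advanced, so it concluded that the transition state would be central. It guessed a figure for the barrier and a figure for each of the two silicon bonds.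

Now the optimised structures, starting with the bond that has to go. The calculation has an Si8-C1 distance of 1.93 Å at the reactant end of the path and an Si8-C1 distance of 2.31 Å at the transition state. The forecast of 2.30 Å for Si8-C1 was 0.01 Å too short, which counts as a hit.

The bond that has to appear is next. Here the optimised structures give an Si8-O2 distance of 1.71 Å at the product end of the path and an Si8-O2 distance of 2.05 Å at the transition state. For this one, the forecast of 2.02 Å for Si8-O2 was 0.03 Å too short, which counts as a hit.

The charges are IAO charges and the bond orders are of Wiberg's kind, in the IAO basis, at B3LYP-D3(BJ)/def2-SVP. Around silicon the computed structure shows an Si8-O2 bond order of 0.36 at the transition state and an Si8-C1 bond order of 0.34. The three-atom chain C1-C3-O2 carries a C1-C3 bond order of 1.39 and a C3-O2 bond order of 1.38.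

Charges on the three atoms at the heart of the shift come next. Silicon has a charge of 1.13 e on Si8 at the reactant end of the path and a charge of 1.20 e on Si8 at the transition state. The carbon end has a charge of -0.57 e on C1 at the reactant end of the path and a charge of -0.50 e on C1 at the transition state. The oxygen end has a charge of -0.39 e on O2 at the reactant end of the path and a charge of -0.50 e on O2 at the transition state.

How far along is the shift at the transition state? Si8-O2 has covered 47% of the way to its product bond order, and Si8-C1 has covered 57% of the way to its product bond order. On average the two forming and breaking bonds stand at 52% of their change in bond order. The blind forecast that the transition state would be central holds: this is a central transition state. The path runs in one stage.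

That leaves the energy, the part a chemist planning this step will ask about. What follows is electronic energy at ωB97M-V/def2-TZVP on geometries from B3LYP-D3(BJ)/def2-SVP in the gas phase wherever nothing else is named, with each barrier counted from the reactant at its lowest located minimum. The two ends of the step differ by a reaction energy of -15.0 kcal/mol in electronic energy between the separate, relaxed molecules of the two sides at ωB97M-V/def2-TZVP//B3LYP-D3(BJ)/def2-SVP in the gas phase. How high is the climb on the way there? The barrier in electronic energy above the reactant at its lowest located minimum in the gas phase, always with the saddle point and the minima on both sides as optimised at B3LYP-D3(BJ)/def2-SVP, comes to 37.1 kcal/mol at B3LYP-D3(BJ)/def2-SVP, 36.1 kcal/mol at B3LYP/6-31G(d), 36.6 kcal/mol at B3LYP-D3(BJ)/6-31G(d), 39.8 kcal/mol at ωB97X-D/6-311+G(d,p) and 34.2 kcal/mol at ωB97M-V/def2-TZVP. The blind forecast of 28.0 kcal/mol for the barrier in electronic energy above the reactant at its lowest located minimum at ωB97M-V/def2-TZVP//B3LYP-D3(BJ)/def2-SVP in the gas phase was 6.2 kcal/mol too low.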